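In `C[C:3](=[O:5])[O:1][CH2:8][CH2:9]C(F)(F)F>>C[C:3]([OH:5])=[O:1].FC(F)(F)[CH:9]=[CH2:8]`, the groups at the reacting atoms can be read straight from the drawing. The carbonyl carbon C3 bears a methyl group, the doubly bonded oxygen O5 and the ester oxygen O1. O1 links C3 to the methylene carbon C8, which carries two hydrogens and is joined to C9. C9 bears the trifluoromethyl group and two hydrogens, one of them the named H9. The three fluorine atoms stand on the carbon attached to C9, and none of them stands on a reacting atom. The reactant `CC(=O)OCCC(F)(F)F` is therefore an acetate ester with a trifluoromethyl group on the carbon next to its methylene end, and every species in the step is neutral as drawn. The step drawn here, read from left to right, is an ester pyrolysis (syn elimination of an acid from a carboxylic or carbonic ester).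

The products are acetic acid, `C[C:3](=[O:1])[OH:5]`, and the alkene `[CH2:8]=[CH:9]C(F)(F)F`. Six bonds change between the two sides: one forms, two break, and three change their order. The new bond is H9-O5, which places the hydrogen H9 on the carbonyl oxygen of the ester. H9-C9 breaks, removing that hydrogen from the carbon chain. C8-O1 breaks as well, and this separates the acid from the chain. In the same step, C9-C8 rises to a double bond, and this is the double bond of the alkene. Within the carboxyl unit, C3-O5 drops to a single bond and O1-C3 rises to a double bond. O5, the carbonyl oxygen of the ester, thereby becomes the hydroxyl oxygen of the acid, and O1, the ester oxygen, becomes the carbonyl oxygen of the acid. At the saddle point the reacting atoms form a ring of six atoms, running through H9, O5, C3, O1, C8 and C9 and back to H9. The methyl group stays on C3 and the trifluoromethyl group stays on C9. C8 keeps its two hydrogens and ends as the methylene end of the alkene, while C9 keeps one hydrogen.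

How far a bond has come means the share that it has made of its change in Wiberg bond order between the path's two ends; energies are electronic, at B3LYP-D3(BJ)/def2-SVP, in the gas phase, counted from the minimum at the reactant end of the path. This step's barrier is 46.7 kcal/mol and its reaction energy +17.4 kcal/mol. At the saddle point H9-O5 measures 1.18 Å (bond order 0.47), H9-C9 measures 1.45 Å (bond order 0.36) and C8-O1 measures 1.84 Å (bond order 0.48). The 54 steps of its class, computed alike, have a median of 53% for how far the three forming and breaking bonds have come at the saddle point, and eight of ten lie between 50% and 55%; here it is 55% on the mean: this step lies at the upper edge of that span. Halved at the median of their reaction energies, +9.6 kcal/mol, these steps show a median of 52% at the saddle points of the less uphill half and of 54% in the other half: in this class the two halves do not part clearly; this step is of the more uphill half. Its class beside two others computed alike, in the order of their median reaction energies; each gives that median and the median of how far the bonds have come at the saddle points: a Diels-Alder reaction with an alkyne as the dienophile, 78 steps: -54.9 kcal/mol, 29%; a four-electron ring opening of a 2H-oxete, 209 steps: -27.6 kcal/mol, 48%; this step's class, 54 steps: +9.6 kcal/mol, 53%.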